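`c1cc(c(OC)cc1)-c1c2c(CCC2)c(Nc2[c:10]([cH:9][c:4]([cH:2]c2)CC(=O)N)[O:5][C:7](C)(C)[CH:8]=[CH2:6])nn1`

The bonds to track are C6-C9 and C7-O5, and the reaction as drawn is `c1cc(c(OC)cc1)-c1c2c(CCC2)c(Nc2[c:10]([cH:9][c:4]([cH:2]c2)CC(=O)N)[O:5][C:7](C)(C)[CH:8]=[CH2:6])nn1>>c1cccc(c1-c1c2c(c(nn1)NC1[C:10](=[O:5])[C@@H:9]([C:4](CC(N)=O)=[CH:2]C=1)[CH2:6][CH:8]=[C:7](C)C)CCC2)OC`. In the drawing, C6-C9 forms and C7-O5 breaks.

As drawn, the step is a Claisen shift of an allyl aryl ether.

Reading the reactant: O5 joins ring carbon C10 to C7. C7 carries two methyl groups and the vinyl unit, with C8 double-bonded to the terminal carbon C6. C9 is a ring carbon bearing one hydrogen, with C10 on one side and C4 on the other. C4 carries the side chain that finishes in the primary amide. The other ring neighbour of C10 carries the amine nitrogen that links to the bicyclic heterocycle, which in turn bears the methoxyphenyl group.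

Reading the product: C9 is bonded to hydrogen, C4, C10 and C6, and the chain C6-C8-C7 has the two methyl groups on C7. O5-C10 rises to a double bond. C8-C7 turns into a double bond, and C6-C8 drops to a single bond. In the ring, C10-C9 and C9-C4 each drop to a single bond, and C4-C2 rises to a double bond.

Open questions for later me: how long are the forming and breaking bonds at the transition state? What bond orders do they and their neighbours have there? How high is the barrier, and where does the step come out?

The reactant has C7-O5 of length 1.46 Å at the path's start. For the forming and breaking bonds, the calculation yields a C6-C9 length of 2.20 Å and C7-O5 at 2.15 Å at the saddle point. The product has C6-C9 measuring 1.57 Å at the path's end.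

A note to self on the next numbers: the bond orders are Wiberg values, taken from GFN2-xTB. The two drawn changes show C6-C9 with a bond order of 0.32 at the transition state and C7-O5 with a bond order of 0.25. Around C9, the ring bonds show C10-C9 with a bond order of 1.21 and C9-C4 with a bond order of 1.24. In the allyl chain, the computed structure has C6-C8 with a bond order of 1.49 and C8-C7 with a bond order of 1.41. O5 and the C4 side of the ring give O5-C10 with a bond order of 1.46 and C4-C2 with a bond order of 1.53.

Now the energies: counting starts at the path's first minimum, with gas-phase electronic energy, except where stated.

Both energies and geometries rest on OrbMol v2, which is a neural network potential.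

How high is it, then? The calculation returns a barrier of 32.4 kcal/mol. And where does the step come out? For the balance of the step, the computed value is a reaction energy that comes to 6.6 kcal/mol between the path's two minima. The path was traced from a single starting conformer. The potential aims to copy ωB97M-V with def2-TZVPD. To match DFT on similar steps, the energy of the saddle point was lowered by three tenths of a kcal/mol.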